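Two neighbouring carbons carry the reacting groups in `C[NH:4][CH2:2][C:5](C)(C)[O:7]N>>C[NH:4][C:5](C)(C)[CH2:2][O:7]N`. A carbon-nitrogen bond forms, a carbon-oxygen bond forms, a carbon-nitrogen bond breaks and a carbon-oxygen bond breaks: this step and the other members of its class, steps that start from one molecule, taken from two public data sets and computed anew, share this pattern of bonds. The class takes in which changing bonds share an atom and leaves out all else in a structure; in size the members go up to 10 non-hydrogen atoms. In the reactant, C2 is a methylene carbon and bears N4, a secondary amine nitrogen with one methyl group and one hydrogen. C5, its neighbour, carries two methyl groups and the oxygen O7, and it has no hydrogen. O7 is bonded in turn to the nitrogen of a terminal amino group. The molecule is an open chain, with no ring in the drawing of either reactant or product. Between the two structures, C2-N4 breaks and C5-O7 breaks, while C5-N4 forms and C2-O7 forms. At the saddle point the atoms C2, N4, C5 and O7 are the reacting atoms, and they form a ring of four atoms. In the product, `C[NH:4][C:5](C)(C)[CH2:2][O:7]N`, the new bonds place the amine nitrogen on the carbon with the two methyl groups, and the oxygen with its amino group on the methylene carbon. On geometries from B3LYP-D3(BJ)/def2-SVP throughout: electronic energies in the gas phase, with barriers from the minimum at the reactant end of the path. The barrier of this step: 81.0 kcal/mol at B3LYP-D3(BJ)/def2-SVP; 81.3 kcal/mol at ωB97M-V/def2-TZVP; the move, +0.3 kcal/mol. Its class, 107 steps computed alike, has a median of +1.4 kcal/mol for that change, with eight of ten from -1.9 kcal/mol to +6.9 kcal/mol: this step lies inside that span. The class's median move, +1.4 kcal/mol, is smaller than the allowance, so it is the allowance that counts; what carries over to a next step computed alike is the barrier at B3LYP-D3(BJ)/def2-SVP plus the class's median, with an allowance of 5.5 kcal/mol, as an estimate of the barrier at ωB97M-V/def2-TZVP: eight of ten or more of the counted steps lay inside. If nothing is added, this step's barrier at B3LYP-D3(BJ)/def2-SVP is 0.3 kcal/mol off the one at ωB97M-V/def2-TZVP; the sum with the median, 82.4 kcal/mol, is 1.1 kcal/mol off, within the allowance; for this one step adding the median widens the miss. The 107 steps counted include this step.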